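A: Here is the step as drawn: `C[BH-:8](C)[N+:3](C1CCC1)=[CH2:1]>>C[B:8](C)[N:3](C1CCC1)[CH3:1]`. On the left, B8 bears two methyl groups and H8 and has a formal negative charge. N3 bears a cyclobutyl ring, has a formal positive charge and is double-bonded to the methylene carbon C1.

B: And on the right?

A: The former H8 is bonded to C1, which is now a methyl group on N3, and both formal charges are gone. The bond H8-C1 forms, B8-H8 breaks, and C1-N3 drops to a single bond.

B: What do we call this step?

A: As drawn, from left to right, this step is a hydride shift from boron to carbon in the Lewis adduct of a borane and an imine. The step starts from the Lewis adduct of the borane and the imine, and the B-N bond stays; the saddle point and the path are computed here for that adduct alone, in the gas phase.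

B: Then what is open? How high is the saddle point? From which starting point is that height counted? Do level and medium move it? Where does the path end?

A: Take the height, with one convention in place: energies are given in electronic energy at ωB97M-V/def2-TZVP//B3LYP-D3(BJ)/def2-SVP in the gas phase and a barrier is counted from the reactant at its lowest located minimum, unless something else is named. The saddle point carries a 27.0 kcal/mol barrier in electronic energy above the reactant at its lowest located minimum at ωB97M-V/def2-TZVP//B3LYP-D3(BJ)/def2-SVP in the gas phase.

B: Where else can the count start?

A: At the path's own end. Counted from there, the same saddle point carries a 26.8 kcal/mol barrier in electronic energy above the minimum at the reactant end of the path at ωB97M-V/def2-TZVP//B3LYP-D3(BJ)/def2-SVP in the gas phase.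

B: What do other levels give on the same structures?

A: In the calculation, on the geometries optimised at B3LYP-D3(BJ)/def2-SVP, the saddle point's and those of the minima on both sides, the barrier in electronic energy above the reactant at its lowest located minimum in the gas phase comes to 27.5 kcal/mol at B3LYP-D3(BJ)/def2-SVP, 27.5 kcal/mol at B3LYP/6-31G(d), 28.0 kcal/mol at B3LYP-D3(BJ)/def2-TZVP, 27.4 kcal/mol at ωB97X-D/6-311+G(d,p) and 27.0 kcal/mol at ωB97M-V/def2-TZVP.

B: Take them one at a time against the level of the geometries.

A: In one comparison, from B3LYP-D3(BJ)/def2-SVP to B3LYP/6-31G(d)//B3LYP-D3(BJ)/def2-SVP the barrier, counted from the reactant at its lowest located minimum, moves by 0.0 kcal/mol: the two values count as about the same; both barriers are in electronic energy in the gas phase. In a second, from B3LYP-D3(BJ)/def2-SVP to B3LYP-D3(BJ)/def2-TZVP//B3LYP-D3(BJ)/def2-SVP the barrier, counted from the reactant at its lowest located minimum, moves by 0.5 kcal/mol: the two values count as about the same; both barriers are in electronic energy in the gas phase. In a third, from B3LYP-D3(BJ)/def2-SVP to ωB97X-D/6-311+G(d,p)//B3LYP-D3(BJ)/def2-SVP the barrier, counted from the reactant at its lowest located minimum, moves by 0.1 kcal/mol: the two values count as about the same; both barriers are in electronic energy in the gas phase.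

B: And the medium? Two solvents are on hand, each with two continuum models.

A: For the one solvent, going from the gas phase to a conductor-like polarizable continuum model of acetonitrile at B3LYP-D3(BJ)/def2-SVP, in electronic energy, raises the barrier, counted from the reactant at its lowest located minimum, by 2.6 kcal/mol, and going from the gas phase to the SMD (solvation model based on density) continuum model of acetonitrile at B3LYP-D3(BJ)/def2-SVP, in electronic energy, raises the barrier, counted from the reactant at its lowest located minimum, by 3.2 kcal/mol. For the other, going from the gas phase to a conductor-like polarizable continuum model of toluene at B3LYP-D3(BJ)/def2-SVP, in electronic energy, raises the barrier, counted from the reactant at its lowest located minimum, by 1.4 kcal/mol, and going from the gas phase to the SMD (solvation model based on density) continuum model of toluene at B3LYP-D3(BJ)/def2-SVP, in electronic energy, raises the barrier, counted from the reactant at its lowest located minimum, by 1.7 kcal/mol.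

B: Where does the step lead?

A: The path ends with a reaction energy of -35.3 kcal/mol in electronic energy between the minima at the two ends of the path at B3LYP-D3(BJ)/def2-SVP in the gas phase. The step shows a reaction energy of -35.2 kcal/mol in electronic energy between the minima at the two ends of the path at ωB97M-V/def2-TZVP//B3LYP-D3(BJ)/def2-SVP in the gas phase.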